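If one saddle point can be quoted with several barriers, which number is "the barrier" of this step?

Start with the bonds of `COc1ccc([C:2]2=[N:3][C@@H:8](C)[CH2:5]2)cc1>>COc1ccc([C:2](/[N:3]=[CH:8]/C)=[CH2:5])cc1`. C5-C8 breaks. C5-C2 rises to a double bond and N3-C8 rises to a double bond, while C2-N3 drops to a single bond. The four-membered ring of the reactant is gone in the product, an open chain in which N3 links C2 and C8. C2 keeps its methoxyphenyl group and C8 keeps its methyl group. C8 is a stereocentre in the reactant and ceases to be one in the product. The step drawn here, read from left to right, is a four-electron ring opening of a 1-azetine.

Three things are open now. How high does the saddle point stand above the reactant? From which minimum is that height counted? And how far does the number move when the geometries stay as they are and the level of theory changes?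

One agreement comes before any number: the level is ωB97M-V/def2-TZVP//B3LYP-D3(BJ)/def2-SVP in the gas phase and the energies are given in electronic energy, unless something else is named; a barrier is counted from the reactant at its lowest located minimum. Counted that way, the step has a barrier in electronic energy above the reactant at its lowest located minimum at ωB97M-V/def2-TZVP//B3LYP-D3(BJ)/def2-SVP in the gas phase that comes to 35.2 kcal/mol.

Now the starting point. This step begins from a single molecule, so there are no separated partners to count from. The path itself has a minimum at its reactant end, and that minimum is a starting point of its own. Counted from there, the calculation arrives at a barrier in electronic energy above the minimum at the reactant end of the path at ωB97M-V/def2-TZVP//B3LYP-D3(BJ)/def2-SVP in the gas phase that comes to 35.1 kcal/mol.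

Next comes the level of theory. Keep the same three structures in mind, and let only the method behind the energy vary. With the saddle point and the minima on both sides kept as optimised at B3LYP-D3(BJ)/def2-SVP, the barrier in electronic energy above the reactant at its lowest located minimum in the gas phase comes to 32.4 kcal/mol at B3LYP-D3(BJ)/def2-SVP, 34.9 kcal/mol at M06-2X/def2-TZVP, 36.4 kcal/mol at ωB97X-D/6-311+G(d,p), 37.6 kcal/mol at ωB97X-D/def2-SVP and 35.2 kcal/mol at ωB97M-V/def2-TZVP. Each of those numbers belongs to the same saddle point. Now set three of them beside the level on which the geometries were made. In electronic energy in the gas phase, the change from B3LYP-D3(BJ)/def2-SVP to M06-2X/def2-TZVP//B3LYP-D3(BJ)/def2-SVP raises the barrier, counted from the reactant at its lowest located minimum, by 2.5 kcal/mol. Next, in electronic energy in the gas phase, the change from B3LYP-D3(BJ)/def2-SVP to ωB97X-D/6-311+G(d,p)//B3LYP-D3(BJ)/def2-SVP raises the barrier, counted from the reactant at its lowest located minimum, by 4.0 kcal/mol. Finally, in electronic energy in the gas phase, the change from B3LYP-D3(BJ)/def2-SVP to ωB97X-D/def2-SVP//B3LYP-D3(BJ)/def2-SVP raises the barrier, counted from the reactant at its lowest located minimum, by 5.2 kcal/mol.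

Where does the step lead? The calculation finds a reaction energy in electronic energy between the minima at the two ends of the path at B3LYP-D3(BJ)/def2-SVP in the gas phase that comes to -3.8 kcal/mol. The step also has a reaction energy in electronic energy between the minima at the two ends of the path at ωB97M-V/def2-TZVP//B3LYP-D3(BJ)/def2-SVP in the gas phase that comes to 0.0 kcal/mol.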